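`c1ccc([C:8]([CH:7]=[C:5]=[O:6])=[O:4])cc1.C1CC1[CH:3]=[O:9]`

The one position that varies in this series is the group on C8, and six groups are tried there: phenyl, isopropoxy, methyl, phenoxy, chloro and trifluoromethyl. The phenyl member serves as the drawn example: `c1ccc([C:8]([CH:7]=[C:5]=[O:6])=[O:4])cc1.C1CC1[CH:3]=[O:9]>>c1ccc([C:8]2=[CH:7][C:5](=[O:6])[O:9][C@H:3](C3CC3)[O:4]2)cc1`. Its two reactants are `O=C=CC(=O)c1ccccc1` and `O=CC1CC1`, and its product is `O=C1C=C(c2ccccc2)O[C@@H](C2CC2)O1`. The second reactant is the same in all six members, an aldehyde that carries a cyclopropyl ring on its carbonyl carbon. The product holds a six-membered ring with two oxygen atoms in it, and the carbon between these two oxygen atoms bears the cyclopropyl ring.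

The labels name the same atoms in every member. C8 is the carbonyl carbon of the varied reactant and O4 is its oxygen. C7 links C8 to C5, and C5 bears O6. In the aldehyde, C3 is the carbonyl carbon and O9 is its oxygen. Two bonds form, O4-C3 and C5-O9, and these close the ring. The rest of the drawing changes in the same step: C3-O9 drops to a single bond, O4-C8 drops to a single bond, C7-C5 drops to a single bond, and C8-C7 rises to a double bond.

What differs lies outside the two new bonds. The group stands on C8, and C8 carries O4, one of the atoms that takes up a new bond. The atom through which the group is attached lies two bonds from O4 and three bonds from C5, in the reactant and in the product alike. In the product the group is still on C8, now the ring carbon doubly bonded to C7. The members fall into three sets by that attached atom. Three attach through carbon: phenyl, as drawn above, methyl in `C[C:8](=[O:4])[CH:7]=[C:5]=[O:6]`, and trifluoromethyl in `[O:6]=[C:5]=[CH:7][C:8](=[O:4])C(F)(F)F`, where that carbon bears three fluorine atoms. Two attach through oxygen: isopropoxy in `CC(C)O[C:8](=[O:4])[CH:7]=[C:5]=[O:6]` and phenoxy in `[O:6]=[C:5]=[CH:7][C:8](=[O:4])Oc1ccccc1`. The chloro member, `[O:6]=[C:5]=[CH:7][C:8](=[O:4])Cl`, has a chlorine atom on C8 itself. A phenyl ring occurs twice in the series: it stands directly on C8 in the phenyl member and is separated from C8 by an oxygen atom in the phenoxy member.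

Two questions are open. How high is the barrier for each group on C8? And what else changes from group to group along with that barrier?

The barriers come next, and with them a convention: here the level is ωB97M-V/def2-TZVP//B3LYP-D3(BJ)/def2-SVP in the gas phase, energies are told in electronic energy and a barrier is measured from the separated molecules, save where something else is named. The six groups on C8 arrange themselves, in rising order of the barrier in electronic energy above the separated molecules at ωB97M-V/def2-TZVP//B3LYP-D3(BJ)/def2-SVP in the gas phase: the trifluoromethyl member, 0.4 kcal/mol; the chloro member, 2.4 kcal/mol, and the methyl member, 3.0 kcal/mol, and the phenyl member, 3.0 kcal/mol, and the phenoxy member, 3.3 kcal/mol, about the same; the isopropoxy member, 4.5 kcal/mol. The series spans a range of 4.1 kcal/mol between the lowest and the highest value of the barrier in electronic energy above the separated molecules at ωB97M-V/def2-TZVP//B3LYP-D3(BJ)/def2-SVP in the gas phase in the series. Next to that figure stands a range of 4.7 kcal/mol between the lowest and the highest value of the barrier in electronic energy above the separated molecules at B3LYP-D3(BJ)/def2-SVP in the gas phase in the series.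

Does the reaction energy go along with the barrier here? In rising order of the reaction energy in electronic energy between the separate, relaxed molecules of the two sides at ωB97M-V/def2-TZVP//B3LYP-D3(BJ)/def2-SVP in the gas phase: the methyl member, -30.0 kcal/mol, and the phenyl member, -29.9 kcal/mol, and the trifluoromethyl member, -29.1 kcal/mol, about the same; the chloro member, -20.0 kcal/mol; the phenoxy member, -18.0 kcal/mol, and the isopropoxy member, -17.1 kcal/mol, about the same. Among the six members, in every pair that differs in both, the lower barrier in electronic energy above the separated molecules at ωB97M-V/def2-TZVP//B3LYP-D3(BJ)/def2-SVP in the gas phase goes with the lower reaction energy between the separate, relaxed molecules of the two sides; in three further pairs the barrier differs though the reaction energy does not.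

Next comes the distance O4-C3 at the transition state. Does that distance go along with the barrier? In rising order of the length of O4-C3 at the transition state: the isopropoxy member, 2.20 Å, and the phenoxy member, 2.23 Å, about the same; the chloro member, 2.27 Å; the methyl member, 2.34 Å, and the phenyl member, 2.35 Å, about the same; the trifluoromethyl member, 2.47 Å. Among the six members, in every pair that differs in both, the lower barrier in electronic energy above the separated molecules at ωB97M-V/def2-TZVP//B3LYP-D3(BJ)/def2-SVP in the gas phase goes with the longer O4-C3 distance at the transition state; in one further pair the barrier differs though that distance does not.

Bond orders are the next measure. By bond order is meant the Wiberg bond order in the IAO basis, at B3LYP-D3(BJ)/def2-SVP. The transition state is early in all six members. How far has each of the two new bonds come, and which of the two has come further? Among the groups attached through carbon, O4-C3 stands at 10% of its change in bond order at the transition state of the phenyl member, and C5-O9 stands at 26% of its change in bond order. For the methyl group, O4-C3 stands at 10% of its change in bond order at the transition state of the methyl member, and C5-O9 stands at 27% of its change in bond order. At the transition state of the trifluoromethyl member, C5-O9 is further along than O4-C3. There O4-C3 stands at 5% of its change in bond order at the transition state of the trifluoromethyl member, and C5-O9 stands at 23% of its change in bond order. With oxygen on C8, O4-C3 stands at 18% of its change in bond order at the transition state of the isopropoxy member, and C5-O9 stands at 44% of its change in bond order. The phenoxy group brings its own pair: O4-C3 stands at 17% of its change in bond order at the transition state of the phenoxy member, and C5-O9 stands at 47% of its change in bond order. With chlorine on C8, O4-C3 stands at 14% of its change in bond order at the transition state of the chloro member, and C5-O9 stands at 51% of its change in bond order.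

Among the six members, in five of the six pairs that differ in both, the lower barrier in electronic energy above the separated molecules at ωB97M-V/def2-TZVP//B3LYP-D3(BJ)/def2-SVP in the gas phase goes with the smaller share of its change in bond order that C5-O9 has made at the transition state, in the other one with the larger; in three further pairs the barrier differs though that share does not.

Another measure remains, the synchronicity of each transition state, which takes the two new bonds at once. Two of the groups attached through carbon give a synchronicity of 0.54 at the transition state of the phenyl member and a synchronicity of 0.55 at the transition state of the methyl member. Oxygen on C8 gives a synchronicity of 0.58 at the transition state of the isopropoxy member and a synchronicity of 0.52 at the transition state of the phenoxy member. The two remaining groups come to a synchronicity of 0.44 at the transition state of the chloro member and a synchronicity of 0.38 at the transition state of the trifluoromethyl member.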